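In the reaction as drawn, `C[c:6]1o[c:8](C)[cH:3][cH:4]1.COC(OC)[CH:9]=[O:7]>>COC(OC)[C@@H:9]1[C@@:6]2(C)O[C@:8](C)([CH:3]=[CH:4]2)[O:7]1`, a methyl group sits on each of the ring carbons C6 and C8, and both of these carbons are bonded to the ring oxygen. C4 is bonded to C6 and C3 to C8, and each of C3 and C4 carries a hydrogen. In the other molecule, the aldehyde carbon C9 bears a hydrogen and the dimethoxymethyl group, and O7 is the carbonyl oxygen. Reading across to the product, two bonds form, C6-C9 and C8-O7. C9-O7 drops to a single bond, C6-C4 and C3-C8 each drop to a single bond, and C4-C3 rises to a double bond.

As drawn, from left to right, this step is a hetero-Diels-Alder reaction of a diene with a heterodienophile.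

The saddle point of this step and the minima on both sides were optimised at B3LYP-D3(BJ)/def2-SVP. At that saddle point the reacting atoms form a ring of six atoms, and its shape is endo, with the dimethoxymethyl group as the reference group. Every other level in this discussion is a single point on those geometries. Two questions stay open. How high is the barrier at the level of the geometry? And what does each further level give for the barrier and for the reaction energy?

Unless something else is named, an energy here is an electronic energy at B3LYP-D3(BJ)/def2-SVP in the gas phase and a barrier is counted from the separated molecules. The calculation gives a 15.3 kcal/mol barrier at B3LYP-D3(BJ)/def2-SVP in the gas phase, in electronic energy, above the separated molecules. For the reaction as a whole it yields a -1.1 kcal/mol reaction energy at B3LYP-D3(BJ)/def2-SVP in the gas phase, in electronic energy, between the separate, relaxed molecules of the two sides.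

The single points begin with M06-2X/6-311+G(d,p). Here the step carries a 17.1 kcal/mol barrier at M06-2X/6-311+G(d,p)//B3LYP-D3(BJ)/def2-SVP in the gas phase, in electronic energy, above the separated molecules. Beside that barrier stands a -4.1 kcal/mol reaction energy at M06-2X/6-311+G(d,p)//B3LYP-D3(BJ)/def2-SVP in the gas phase, in electronic energy, between the separate, relaxed molecules of the two sides. Set against B3LYP-D3(BJ)/def2-SVP, M06-2X/6-311+G(d,p)//B3LYP-D3(BJ)/def2-SVP raises the barrier, counted from the separated molecules, by 1.8 kcal/mol; both barriers are in electronic energy in the gas phase.

The second single point, M06-2X/def2-TZVP, keeps the functional and changes the basis set. The step then carries an 18.9 kcal/mol barrier at M06-2X/def2-TZVP//B3LYP-D3(BJ)/def2-SVP in the gas phase, in electronic energy, above the separated molecules. The two sides of the reaction are separated by a -2.3 kcal/mol reaction energy at M06-2X/def2-TZVP//B3LYP-D3(BJ)/def2-SVP in the gas phase, in electronic energy, between the separate, relaxed molecules of the two sides. Set against B3LYP-D3(BJ)/def2-SVP, M06-2X/def2-TZVP//B3LYP-D3(BJ)/def2-SVP raises the barrier, counted from the separated molecules, by 3.6 kcal/mol; both barriers are in electronic energy in the gas phase.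

What of another functional with a basis set already met? The level to ask about is PBE0-D3(BJ)/def2-TZVP. The calculation arrives at a 15.0 kcal/mol barrier at PBE0-D3(BJ)/def2-TZVP//B3LYP-D3(BJ)/def2-SVP in the gas phase, in electronic energy, above the separated molecules. Its counterpart for the whole reaction is a -4.4 kcal/mol reaction energy at PBE0-D3(BJ)/def2-TZVP//B3LYP-D3(BJ)/def2-SVP in the gas phase, in electronic energy, between the separate, relaxed molecules of the two sides. Set against B3LYP-D3(BJ)/def2-SVP, PBE0-D3(BJ)/def2-TZVP//B3LYP-D3(BJ)/def2-SVP moves the barrier, counted from the separated molecules, by 0.3 kcal/mol: the two values count as about the same; both barriers are in electronic energy in the gas phase.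

One level remains, with the basis set of the geometry's own level and a different functional. The step here carries a 16.6 kcal/mol barrier at ωB97X-D/def2-SVP//B3LYP-D3(BJ)/def2-SVP in the gas phase, in electronic energy, above the separated molecules. For the whole reaction there is a -5.2 kcal/mol reaction energy at ωB97X-D/def2-SVP//B3LYP-D3(BJ)/def2-SVP in the gas phase, in electronic energy, between the separate, relaxed molecules of the two sides. Set against B3LYP-D3(BJ)/def2-SVP, ωB97X-D/def2-SVP//B3LYP-D3(BJ)/def2-SVP raises the barrier, counted from the separated molecules, by 1.3 kcal/mol; both barriers are in electronic energy in the gas phase.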